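`C[SiH2:6][C:1](CC#N)=[O:4]`

First, the drawing. C1 is a carbonyl carbon with O4 on it, and it holds two further groups. One is the silyl group through Si6, where Si6 carries a methyl group and two hydrogens. The other is a methylene that bears the cyano group. The step as drawn is `C[SiH2:6][C:1](CC#N)=[O:4]>>C[SiH2:6][O:4][C:1]CC#N`. Si6-O4 forms, Si6-C1 breaks, and C1-O4 drops to a single bond. C1 ends up bonded to just O4 and the methylene carbon. The step drawn here, read from left to right, is a 1,2-shift of silicon from carbon to oxygen in an acylsilane.

What should this cost? The forecaster reasoned that the new silicon-oxygen bond should be stronger than the silicon-carbon bond it replaces. The forecaster argued that the lost pi bond and the new carbene would outweigh that gain. The product was therefore expected to lie above the reactant. The forecaster judged that the cyanomethyl group would destabilize the electron-poor carbene center slightly through induction. The forecaster pictured silicon bridging C1 and O4 in a three-membered arrangement. The barrier was expected to stand above the reaction energy, since the silicon-carbon bond would have to weaken before the silicon-oxygen bond was well formed.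

Convention for these notes: unless something else is named, an energy here is an electronic energy at ωB97M-V/def2-TZVP on geometries from B3LYP-D3(BJ)/def2-SVP in the gas phase and a barrier is counted from the reactant at its lowest located minimum. The bare climb comes out as a barrier that comes to 32.0 kcal/mol above the reactant at its lowest located minimum, in electronic energy at ωB97M-V/def2-TZVP//B3LYP-D3(BJ)/def2-SVP in the gas phase. The blind forecast of 36.0 kcal/mol for the barrier in electronic energy above the reactant at its lowest located minimum at ωB97M-V/def2-TZVP//B3LYP-D3(BJ)/def2-SVP in the gas phase lies 4.0 kcal/mol over the calculated value.

Now the kinds of energy, one at a time. Zero-point energy is the vibrational energy that a molecule keeps even in its lowest state. With it included, the calculation arrives at a barrier that comes to 31.0 kcal/mol above the reactant at its lowest located minimum, in electronic energy with zero-point energy at ωB97M-V/def2-TZVP//B3LYP-D3(BJ)/def2-SVP in the gas phase. Moving on to enthalpy, the climb stands at a barrier that comes to 30.7 kcal/mol above the reactant at its lowest located minimum, in enthalpy at ωB97M-V/def2-TZVP//B3LYP-D3(BJ)/def2-SVP in the gas phase. A check at the geometry method: at B3LYP-D3(BJ)/def2-SVP in the gas phase, enthalpy in place of electronic energy lowers the barrier, counted from the reactant at its lowest located minimum, by 1.3 kcal/mol. Free energy comes next, with a barrier that comes to 31.1 kcal/mol above the reactant at its lowest located minimum, in free energy (harmonic, 1 atm) at ωB97M-V/def2-TZVP//B3LYP-D3(BJ)/def2-SVP in the gas phase. The same check there: at B3LYP-D3(BJ)/def2-SVP in the gas phase, free energy (harmonic, 1 atm) in place of electronic energy moves the barrier, counted from the reactant at its lowest located minimum, by 0.9 kcal/mol: the two values count as about the same. The low-mode treatment brings a barrier that comes to 31.1 kcal/mol above the reactant at its lowest located minimum, in free energy (low modes after Grimme, 1 atm) at ωB97M-V/def2-TZVP//B3LYP-D3(BJ)/def2-SVP in the gas phase. The standard state is the last switch, with a barrier that comes to 31.1 kcal/mol above the reactant at its lowest located minimum, in free energy (harmonic, 1 M) at ωB97M-V/def2-TZVP//B3LYP-D3(BJ)/def2-SVP in the gas phase and then a barrier that comes to 31.1 kcal/mol above the reactant at its lowest located minimum, in free energy (low modes after Grimme, 1 M) at ωB97M-V/def2-TZVP//B3LYP-D3(BJ)/def2-SVP in the gas phase.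

What about the starting point of the count? The path itself offers one, and from it the calculation records a barrier that comes to 32.0 kcal/mol above the minimum at the reactant end of the path, in electronic energy at ωB97M-V/def2-TZVP//B3LYP-D3(BJ)/def2-SVP in the gas phase.

Last, where the step leads. The step ends with a reaction energy of 26.3 kcal/mol between the minima at the two ends of the path, in electronic energy at ωB97M-V/def2-TZVP//B3LYP-D3(BJ)/def2-SVP in the gas phase. It also shows a reaction energy of 26.3 kcal/mol between the reactant and the product, each at its lowest located minimum, in electronic energy at ωB97M-V/def2-TZVP//B3LYP-D3(BJ)/def2-SVP in the gas phase. The path carries a reaction energy of 32.8 kcal/mol between the minima at the two ends of the path, in electronic energy at B3LYP-D3(BJ)/def2-SVP in the gas phase. The blind forecast of 24.0 kcal/mol for the reaction energy in electronic energy between the reactant and the product, each at its lowest located minimum at ωB97M-V/def2-TZVP//B3LYP-D3(BJ)/def2-SVP in the gas phase lies 2.3 kcal/mol under the calculated value.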